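From `C[S:2][O:6][C@@H:7](c1ccoc1)[C:3]#[CH:1]>>C[S@@:2]([CH:1]=[C:3]=[CH:7]c1ccoc1)=[O:6]`, the groups on the reacting atoms: S2 carries a methyl group and is singly bonded to O6, and these are its two neighbours in the reactant. C7, on the other side of O6, carries a hydrogen and a furan ring, attached through one of the ring's carbons, and it is the drawn stereocentre of the reactant. C3 is joined to C7 and triple-bonded to C1. C1 ends the alkyne and carries a hydrogen. The furan is the one ring in the reactant, and none of its atoms is labelled as reacting.

The drawing has one step. C1-S2 forms and C7-O6 breaks, which carries S2 from the oxygen end of the chain over to the alkyne end. At the transition state, S2, O6, C7, C3 and C1 make up a ring of five atoms. O6-S2 rises to a double bond, and C3-C7 rises to a double bond. C1-C3, triple in the reactant, is a double bond in the product. What is new in the product: S2 bears the methyl group, a doubly bonded O6 and C1, and it is now the drawn stereocentre, while C1, C3 and C7 form a run of two cumulated double bonds.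

For this reaction's class there is a card (a summary in numbers, counted over reactions of one class), made from 35 reactions that we computed ourselves; as drawn, each is a [2,3]-sigmatropic rearrangement of a propargylic sulfenate to an allenyl sulfoxide; without exception they start from a propargylic methanesulfenate with a group on the alkyne's end carbon or the carbon that bears oxygen, or a propargylic sulfenate with a group on the alkyne's end carbon and a CH2 group on sulfur. Measured from the minimum at the reactant end of the path, every barrier here is an electronic energy at ωB97M-V/def2-TZVP//B3LYP-D3(BJ)/def2-SVP in the gas phase. With 22.0 kcal/mol as their median, eight of ten of the card's barriers fall between 15.6 kcal/mol and 23.9 kcal/mol. How far the median of the others carries as an estimate, the members show: left out in turn and given it, they are missed by 1.9 kcal/mol on the mean; for 74% of them it lies within two kcal/mol. For this reaction, left out of the count, the card says 22.1 kcal/mol. This reaction's calculated barrier is 21.6 kcal/mol. Against the card's middle eight tenths this barrier lies inside the span. The estimate is 0.5 kcal/mol too high; this miss is smaller than the card's mean error, 1.9 kcal/mol. At the saddle point, C1-S2: between 2.08 Å and 2.57 Å in eight of ten of the card's reactions, 2.31 Å by the card's estimate, 2.56 Å in the calculation; C7-O6: between 1.77 Å and 1.97 Å in eight of ten of the card's reactions, 1.92 Å by the card's estimate, 1.95 Å in the calculation.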